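Look at the left-hand side of this step, everybody: `FC(F)[CH2:4][OH:9].C[Si](C)(C)C[N:6]=[CH2:1]>>FC(F)[CH:4]=[O:9].C[Si](C)(C)C[NH:6][CH3:1]`. What sits around the reacting atoms? In the alcohol, C4 carries the oxygen O9, the hydrogen H4 and a difluoromethyl group, and O9 carries H9. In the imine, C1 is a bare methylene end doubly bonded to N6, and N6 carries a methylene group that leads on to a trimethylsilyl group. Now look at the right-hand side. C4 and O9 have become a carbonyl group, N6 is an amine nitrogen with the former H9 on it, and C1 has become a methyl group.

The step drawn here, read from left to right, is an uncatalysed transfer of two hydrogens from an alcohol to an imine.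

What must change, then? Two bonds form and two break. H4-C4 breaks and H4-C1 forms, and O9-H9 breaks and H9-N6 forms. C4-O9 rises to a double bond, and C1-N6 drops to a single bond.

You have two open questions here. How high is the saddle point of this step? And how many different numbers can you honestly call its barrier? To answer, you need a convention: unless the sentence names something else, read every energy as electronic energy at ωB97M-V/def2-TZVP on geometries from B3LYP-D3(BJ)/def2-SVP in the gas phase and every barrier as measured from the separated molecules. Read that way, this saddle point has a barrier of 29.1 kcal/mol at ωB97M-V/def2-TZVP//B3LYP-D3(BJ)/def2-SVP in the gas phase, in electronic energy, above the separated molecules.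

Is that the one and only number for it? Keep the structures exactly as they are, and change only the level of theory. With the saddle point and the minima on both sides kept as optimised at B3LYP-D3(BJ)/def2-SVP, the barrier in electronic energy above the separated molecules in the gas phase comes to 17.6 kcal/mol at B3LYP-D3(BJ)/def2-SVP, 19.6 kcal/mol at B3LYP-D3(BJ)/6-31G(d), 23.4 kcal/mol at B3LYP-D3(BJ)/def2-TZVP, 21.9 kcal/mol at ωB97X-D/def2-SVP and 29.1 kcal/mol at ωB97M-V/def2-TZVP.

Now take the level that supplied the geometries as your reference, and go through the comparisons one at a time. In electronic energy in the gas phase, the change from B3LYP-D3(BJ)/def2-SVP to B3LYP-D3(BJ)/6-31G(d)//B3LYP-D3(BJ)/def2-SVP raises the barrier, counted from the separated molecules, by 2.0 kcal/mol. Turn to the next one: in electronic energy in the gas phase, the change from B3LYP-D3(BJ)/def2-SVP to B3LYP-D3(BJ)/def2-TZVP//B3LYP-D3(BJ)/def2-SVP raises the barrier, counted from the separated molecules, by 5.8 kcal/mol. And for the remaining comparison, in electronic energy in the gas phase, the change from B3LYP-D3(BJ)/def2-SVP to ωB97X-D/def2-SVP//B3LYP-D3(BJ)/def2-SVP raises the barrier, counted from the separated molecules, by 4.3 kcal/mol.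

What happens when you surround the molecules with a continuum? Take acetonitrile to begin with. For this medium, at B3LYP-D3(BJ)/def2-SVP, in electronic energy, a conductor-like polarizable continuum model of acetonitrile in place of the gas phase moves the barrier, counted from the separated molecules, by 0.9 kcal/mol: the two values count as about the same. The second acetonitrile model goes like this: at B3LYP-D3(BJ)/def2-SVP, in electronic energy, the SMD (solvation model based on density) continuum model of acetonitrile in place of the gas phase moves the barrier, counted from the separated molecules, by 0.2 kcal/mol: the two values count as about the same. Now swap the medium for toluene. Here, at B3LYP-D3(BJ)/def2-SVP, in electronic energy, a conductor-like polarizable continuum model of toluene in place of the gas phase moves the barrier, counted from the separated molecules, by 0.5 kcal/mol: the two values count as about the same. And with the second toluene model, at B3LYP-D3(BJ)/def2-SVP, in electronic energy, the SMD (solvation model based on density) continuum model of toluene in place of the gas phase moves the barrier, counted from the separated molecules, by 0.2 kcal/mol: the two values count as about the same.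

Where does the step lead, once you are over the saddle point? The step has a reaction energy of 14.4 kcal/mol at B3LYP-D3(BJ)/def2-SVP in the gas phase, in electronic energy, between the minima at the two ends of the path. The path shows a reaction energy of 13.4 kcal/mol at ωB97M-V/def2-TZVP//B3LYP-D3(BJ)/def2-SVP in the gas phase, in electronic energy, between the minima at the two ends of the path.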